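`C[c:2]1[n:9][n:6](-c2cccc(Br)c2)[c:3](=O)[o:7]1`

You have a methyl group on C2 and a bromophenyl ring on N6 in this drawing, and C3 carries a carbonyl oxygen: `C[c:2]1[n:9][n:6](-c2cccc(Br)c2)[c:3](=O)[o:7]1>>C[C:2]#[N+:9][N-:6]c1cccc(Br)c1.O=[C:3]=[O:7]`. As drawn, from left to right, this step is a loss of carbon dioxide from a 1,3,4-oxadiazol-2(3H)-one to a nitrile imine.

What is the molecule on the left? It is one five-membered ring of two carbons, two adjacent nitrogens and one oxygen, and its bromophenyl substituent has the bromine meta to the ring nitrogen. What stands on the right? Two separate molecules. One is the nitrile imine, an open chain that runs from the methyl group through C2, N9 and N6 to the bromophenyl ring. The other is carbon dioxide, built from C3, O7 and the carbonyl oxygen. Which bonds are gone? C2-O7 breaks and N6-C3 breaks, and the ring is open at two places. Which bonds are new? You will find no pair of atoms joined on the right that was apart on the left. C3-O7 rises to a double bond, and C2-N9 stands as a triple bond. Where are the formal charges? The reactant and carbon dioxide have none, and the nitrile imine has a positive charge on N9 and a negative charge on N6.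

One set of geometries, optimised at B3LYP-D3(BJ)/def2-SVP, serves both levels; a reaction energy is the difference between the separate, relaxed molecules of the two sides; the comparison is of electronic energies in the gas phase. This step's reaction energy reads 45.2 kcal/mol at M06-2X/def2-TZVP and 48.2 kcal/mol at ωB97M-V/def2-TZVP: the reaction energy shifts by +3.0 kcal/mol. For this class (111 counted steps), shifts run from +1.6 kcal/mol to +3.8 kcal/mol in eight cases of ten, with a median of +2.5 kcal/mol; this step is among those counted and lies inside that span. With a further step of this class in hand, its reaction energy at M06-2X/def2-TZVP plus 2.5 kcal/mol stands for the one at ωB97M-V/def2-TZVP, allowing 1.3 kcal/mol, as far as that span reaches from the median; that margin is on the change of level alone. This step by the rule: 45.2 kcal/mol plus 2.5 kcal/mol comes to 47.7 kcal/mol, against 48.2 kcal/mol at ωB97M-V/def2-TZVP, 0.5 kcal/mol away, inside the margin.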